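Read as drawn, the step `C[C:9](C[C@@H:2](O)[C:5](=O)O)=[O:7]>>C[C@@:9]1([O:7][C:5](=O)O)C[C@H:2]1O` has a ketone carbonyl at C9 and O7, a carboxylic acid carbon at C5, and a hydroxyl group on C2. This step is classed by the bonds that change in it: a carbon-carbon bond forms, a carbon-oxygen bond forms, a carbon-carbon bond breaks and a carbon-oxygen double bond becomes a single bond; the other members are steps that start from one molecule, taken from two public data sets and computed anew, that share this pattern. Membership goes by the changing bonds and by which of them share an atom, not by what else the molecule bears; the largest member has 10 non-hydrogen atoms.

The reactant is a hydroxy keto acid, one open chain of five carbon atoms. At one end, a methyl group sits on the ketone carbon C9, whose double bond goes to O7. A methylene group joins C9 to C2, and C2 bears the hydroxyl group and one hydrogen. C2 is also bonded to C5, which carries the carbonyl oxygen and the hydroxyl group of the acid. Four bonds among the reacting atoms change in this step. C2-C5 breaks, C2-C9 forms and C5-O7 forms, while C9-O7 drops to a single bond. At the saddle point, C2, C5, O7 and C9 make up a ring of four atoms. The product holds a new ring of three carbon atoms: C2, C9 and the methylene carbon between them. C9 now bears the methyl group and O7, and O7 links it to C5. C5 now carries three oxygen atoms as the centre of a carbonate group.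

Electronic energies in the gas phase, barriers from the minimum at the reactant end of the path; both levels on geometries from B3LYP-D3(BJ)/def2-SVP. The barrier of this step: 86.0 kcal/mol at B3LYP-D3(BJ)/def2-SVP; 84.1 kcal/mol at ωB97M-V/def2-TZVP; the move, -1.9 kcal/mol. In its class, 119 steps computed alike, the same change comes to -0.3 kcal/mol in the median and to between -3.0 kcal/mol and +3.2 kcal/mol in eight of ten: this step lies inside that span. A small median move, -0.3 kcal/mol: the allowance is what to mind; for a next step computed alike expect the barrier at ωB97M-V/def2-TZVP within 3.5 kcal/mol of its barrier at B3LYP-D3(BJ)/def2-SVP plus the class's median: the sum lay that near in eight of ten or more of the steps counted. If nothing is added, this step's barrier at B3LYP-D3(BJ)/def2-SVP is 1.9 kcal/mol off the one at ωB97M-V/def2-TZVP; once the median is added the distance is 1.6 kcal/mol (the sum: 85.7 kcal/mol): within the allowance. This step is one of the 119 steps counted.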